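The nitrone `[CH2:3]=[N+:2]([O-:7])CC(=O)OC` has its reacting atoms in a row: the methylene carbon C3 is double-bonded to the positively charged N2, and N2 is single-bonded to the negatively charged O7. N2 also bears a methylene group that carries a methyl ester. The alkene `[CH2:8]=[C:5](C)C(F)(F)F` has two different ends. C8 is a plain methylene end, while its double-bond partner C5 carries a methyl group and a trifluoromethyl group. The whole reaction as drawn is `COC(=O)C[N+:2](=[CH2:3])[O-:7].C[C:5](C(F)(F)F)=[CH2:8]>>COC(=O)C[N:2]1[CH2:3][C@:5](C)(C(F)(F)F)[CH2:8][O:7]1`.

As drawn, from left to right, this step is a 1,3-dipolar cycloaddition of a nitrone to an alkene.

The product can be read atom by atom. C3-C5 is a new bond, and O7-C8 is a new bond. C3-N2 drops to a single bond, and C5-C8 drops to a single bond. The two molecules have become one, and the product holds a ring of five atoms, with the ester side chain still on its nitrogen and the methyl and trifluoromethyl groups sharing one ring carbon.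

To follow the path takes the calculation. The setting, unless another is named: electronic energy, B3LYP-D3(BJ)/def2-SVP, the gas phase, with a barrier measured from the complex of the two partners. The bond orders are of Wiberg's kind, in the IAO basis. The atoms to look at are C3 and C5, and then O7 and C8. Once 2% of the stretch of the path in which the bonds change lies behind, the electronic energy at B3LYP-D3(BJ)/def2-SVP in the gas phase has come to 4.1 kcal/mol above the complex of the two partners; C3-C5 measures 2.79 Å (bond order 0.05), O7-C8 measures 2.52 Å (0.08).

Where on the way does the transition state lie? 52% of the stretch of the path in which the bonds change lies before the transition state. What do C3-C5 and O7-C8 measure at that place? Once 52% of the stretch of the path in which the bonds change lies behind, the electronic energy at B3LYP-D3(BJ)/def2-SVP in the gas phase has come to 12.2 kcal/mol above the complex of the two partners; C3-C5 measures 2.22 Å (bond order 0.35), O7-C8 measures 2.06 Å (0.39).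

How high is the barrier? The climb comes out as a 12.2 kcal/mol barrier at B3LYP-D3(BJ)/def2-SVP in the gas phase, in electronic energy, above the complex of the two partners. Beside it stands a 15.0 kcal/mol barrier at ωB97M-V/def2-TZVP//B3LYP-D3(BJ)/def2-SVP in the gas phase, in electronic energy, above the complex of the two partners.

How far have the two forming bonds come in their bond orders at the transition state? At the transition state the two forming bonds stand, on average, at 38% of their change in bond order; under 40% counts as early and over 60% as late, so it is early; the per cent of the stretch measures something else, the place on the way. Is one of them further along there? At the transition state, O7-C8 and C3-C5 are about equally far along.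

Do C3-C5 and O7-C8 change one after the other along the path? Along the path O7-C8 and C3-C5 change together. At what place does each reach the midpoint of its change? C3-C5 has made half of its change by 61% of the stretch of the path in which the bonds change, and O7-C8 has made half of its change by 59% of that stretch.

How short are C3-C5 and O7-C8 toward the far edge of the stretch? Once 99% of the stretch of the path in which the bonds change lies behind, the electronic energy at B3LYP-D3(BJ)/def2-SVP in the gas phase has come to 16.6 kcal/mol below the complex of the two partners; C3-C5 measures 1.67 Å (bond order 0.89), O7-C8 measures 1.53 Å (0.90). The point at 99% of that stretch is not the path's end: its energy stands 9.0 kcal/mol above the minimum at the product end of the path. The calculation gives a -25.6 kcal/mol reaction energy at B3LYP-D3(BJ)/def2-SVP in the gas phase, in electronic energy, between the minima at the two ends of the path.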